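`N#C[c:5]1[cH:8][cH:6]o[cH:3]1.O=C[CH:2]=[CH2:9]`

Start with the bonds. C6-C2 forms. C3-C9 forms. Those are the two new bonds, and they tie `N#C[c:5]1[cH:8][cH:6]o[cH:3]1` to `O=C[CH:2]=[CH2:9]`.

Now the bonds that pay for them. In the five-membered ring, C6-C8 drops to a single bond. C5-C3 drops to a single bond. Between them, C8-C5 rises to a double bond. In the other partner, C2-C9 drops to a single bond. I check the groups. The cyano group sits on C5. The aldehyde group sits on C2. C9 is the methylene end. The ring oxygen links C6 and C3, and it stays where it is, so the product `N#C[C:5]1=[CH:8][C@H:6]2O[C@@H:3]1[CH2:9][C@H:2]2C=O` carries an oxygen bridge.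

At the saddle point the reacting atoms form a ring of six atoms. Its shape is endo, with the aldehyde partner s-cis.

I need a convention before any energy: the level is B3LYP-D3(BJ)/def2-SVP in the gas phase and the energies are given in electronic energy, unless something else is named; a barrier is counted from the separated molecules. The saddle point and the minima on both sides were optimised there. Every other level is a single point on those geometries.

What is open? How high is the barrier at the geometry's own level? What do the other levels give for this same saddle point? By how much does each differ?

I take the geometry's own level to begin with, where the computed result is a barrier of 13.0 kcal/mol in electronic energy above the separated molecules at B3LYP-D3(BJ)/def2-SVP in the gas phase.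

Next I go through the neighbours by name. One single point yields a barrier of 20.9 kcal/mol in electronic energy above the separated molecules at B3LYP/6-31G(d)//B3LYP-D3(BJ)/def2-SVP in the gas phase. With the same basis set I find a barrier of 12.5 kcal/mol in electronic energy above the separated molecules at B3LYP-D3(BJ)/6-31G(d)//B3LYP-D3(BJ)/def2-SVP in the gas phase. Then comes a barrier of 16.9 kcal/mol in electronic energy above the separated molecules at M06-2X/6-311+G(d,p)//B3LYP-D3(BJ)/def2-SVP in the gas phase.

Now the reaction energies, same order. The geometry's own level has a -8.6 kcal/mol reaction energy in electronic energy between the separate, relaxed molecules of the two sides at B3LYP-D3(BJ)/def2-SVP in the gas phase. After that I note a -3.1 kcal/mol reaction energy in electronic energy between the separate, relaxed molecules of the two sides at B3LYP/6-31G(d)//B3LYP-D3(BJ)/def2-SVP in the gas phase. Then there is a -10.7 kcal/mol reaction energy in electronic energy between the separate, relaxed molecules of the two sides at B3LYP-D3(BJ)/6-31G(d)//B3LYP-D3(BJ)/def2-SVP in the gas phase. The fourth entry is a -12.0 kcal/mol reaction energy in electronic energy between the separate, relaxed molecules of the two sides at M06-2X/6-311+G(d,p)//B3LYP-D3(BJ)/def2-SVP in the gas phase.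

Only now the shifts in the barrier, same order again. Set against B3LYP-D3(BJ)/def2-SVP, B3LYP/6-31G(d)//B3LYP-D3(BJ)/def2-SVP raises the barrier, counted from the separated molecules, by 7.9 kcal/mol, both in electronic energy in the gas phase. Set against B3LYP-D3(BJ)/def2-SVP, B3LYP-D3(BJ)/6-31G(d)//B3LYP-D3(BJ)/def2-SVP moves the barrier, counted from the separated molecules, by 0.5 kcal/mol, which counts as about the same, both in electronic energy in the gas phase. Set against B3LYP-D3(BJ)/def2-SVP, M06-2X/6-311+G(d,p)//B3LYP-D3(BJ)/def2-SVP raises the barrier, counted from the separated molecules, by 3.9 kcal/mol, both in electronic energy in the gas phase.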